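What could the forecaster see, and what lay out of its reach? It was given the drawn structures and the bonds that change, and it saw no number of the calculation. Here is the step as drawn: `COC(=O)[N:5]=[N+:1]=[N-:7].C[Si](C)(C)O[CH:9]=[CH2:2]>>COC(=O)[N:5]1[N:1]=[N:7][C@@H:9](O[Si](C)(C)C)[CH2:2]1`. The step drawn here, read from left to right, is a 1,3-dipolar cycloaddition of an azide to an alkene. Partner A is `COC(=O)[N:5]=[N+:1]=[N-:7]`, which bears N1, N5 and N7, and partner B is `[CH2:2]=[CH:9]O[Si](C)(C)C`, which bears C2 and C9.

What can be read off the drawing? N5 carries the ester group, and C9 carries the oxygen with its trimethylsilyl group. Two bonds form, N5-C2 and N7-C9, while N5-N1 and C2-C9 drop to single bonds. The product ring has five atoms: N5, N1, N7, C9 and C2.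

From there the forecaster had to reason. The forecaster reasoned that the filled orbital of the alkene would attack the empty orbital of the azide. It thought that the nucleophilic character of the alkene would sit on the terminal carbon C2. The forecaster mistakenly reasoned that the ester group would make N5 the most electrophilic nitrogen, though the electrophilic end of an azide is the terminal nitrogen, here N7. It inferred that the contact between C2 and N5 would be the strongest part of the interaction. The forecaster expected that bond to be well advanced at the transition state, and it expected N7-C9 to lag noticeably. The forecaster concluded that the transition state would be central, with the strong bond partly formed and the weak one barely begun. For the barrier, the forecaster argued that pairing a strong donor alkene with an acceptor-substituted azide would lower the electronic cost. It reasoned that bringing two molecules into a tight cyclic arrangement would add an entropic penalty to the free energy. The forecaster inferred its barrier from these two opposing terms.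

Each of those claims needs a number, so what has to be known comes one item at a time. Is there one saddle point on this path? The optimised structure has a single imaginary frequency of 373i cm-1, and the path runs in one stage.

How far apart are the reacting atoms? For the contact at N5, the path ends with an N5-C2 distance of 1.46 Å at the product end of the path, and the transition state has an N5-C2 distance of 2.10 Å at the transition state. The forecast of 2.05 Å for N5-C2 is 0.05 Å shorter than the calculated value and counts as a hit. The other forming bond ends with an N7-C9 distance of 1.50 Å at the product end of the path, and the transition state has an N7-C9 distance of 2.16 Å at the transition state. The forecast of 2.50 Å for N7-C9 is 0.34 Å longer than the calculated value. And how is the motion across the saddle shared out? N5-C2 makes up 43% of the stretching of the two forming bonds in the imaginary mode, and N7-C9 makes up 57% of the stretching of the two forming bonds in the imaginary mode.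

How much bonding stands behind those distances? The bond orders are of Wiberg's kind, in the IAO basis and the charges are IAO charges, at B3LYP-D3(BJ)/def2-SVP. The calculation has an N5-C2 bond order of 0.35 at the transition state and an N7-C9 bond order of 0.35. Next come an N5-N1 bond order of 1.32, a C2-C9 bond order of 1.46 and an N1-N7 bond order of 2.12. What does this come to as a position on the path? Along the path N7-C9 and N5-C2 change together, and on average the two forming bonds stand at 36% of their change in bond order at the transition state. As to the look of the transition state, the blind forecast that the transition state would be central does not hold: this is an early transition state.

Which orbitals face each other across the gap between the molecules? The frontier levels include the HOMO of partner B at -6.3 eV at B3LYP-D3(BJ)/def2-SVP and the LUMO of partner A at -1.5 eV at B3LYP-D3(BJ)/def2-SVP. The gap from the HOMO of partner A to the LUMO of partner B at B3LYP-D3(BJ)/def2-SVP, 8.8 eV, is larger than the gap from the HOMO of partner B to the LUMO of partner A at B3LYP-D3(BJ)/def2-SVP, 4.8 eV. Does charge cross between the molecules by the saddle? Partner A has taken up 0.17 e of charge at the transition state, and partner B has given up 0.17 e of charge at the transition state. Atom by atom, the path begins with a charge of -0.30 e on N5 at the reactant end of the path and reaches a charge of -0.22 e on N5 at the transition state. At the methylene end, it begins with a charge of -0.40 e on C2 at the reactant end of the path and reaches a charge of -0.27 e on C2 at the transition state.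

The remaining questions concern energy. The level is ωB97M-V/def2-TZVP//B3LYP-D3(BJ)/def2-SVP in the gas phase, the energies are given in free energy (harmonic, 1 M) and a barrier is counted from the separated molecules, unless something else is named. What does it cost to deform each partner? The electronic distortion energy of partner B at B3LYP-D3(BJ)/def2-SVP in the gas phase, 7.1 kcal/mol, is smaller than that of partner A, 27.5 kcal/mol. Against that stands an electronic interaction energy of -19.6 kcal/mol between the two distorted partners at the transition state at B3LYP-D3(BJ)/def2-SVP in the gas phase. What separates the two ends of the step? The calculation has a -16.8 kcal/mol reaction energy at ωB97M-V/def2-TZVP//B3LYP-D3(BJ)/def2-SVP in the gas phase, in free energy (harmonic, 1 M), between the separate, relaxed molecules of the two sides.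

How high is the pass itself? One figure for the climb is a barrier of 14.9 kcal/mol at B3LYP-D3(BJ)/def2-SVP in the gas phase, in electronic energy, above the separated molecules. The figure that answers the question is a barrier of 35.5 kcal/mol at ωB97M-V/def2-TZVP//B3LYP-D3(BJ)/def2-SVP in the gas phase, in free energy (harmonic, 1 M), above the separated molecules. The blind forecast of 24.0 kcal/mol for the barrier in free energy (harmonic, 1 M) above the separated molecules at ωB97M-V/def2-TZVP//B3LYP-D3(BJ)/def2-SVP in the gas phase lies 11.5 kcal/mol under the calculated value.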